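`C[NH:6][C@H:5](C#N)[CH3:8]`

N6-C8 and C5-C8 are the two bonds to track in `C[NH:6][C@H:5](C#N)[CH3:8]>>C[NH+:6]([CH3:8])[CH-:5]C#N`. In this step, as in every member of its class, a carbon-nitrogen bond forms and a carbon-carbon bond breaks; the members are steps that start from one molecule, all from two public data sets and recomputed here. The sorting looks at the changing bonds and at which of them share an atom, at nothing beyond in the molecule; the members hold up to 10 non-hydrogen atoms. Three atoms do the work here: N6, C5 and C8. The reactant is an open-chain secondary amine with a cyano group on the carbon next to nitrogen, and no formal charge appears anywhere in it. N6 carries a methyl group, one hydrogen and C5. C5 is a stereocentre with four different neighbours: N6, the methyl carbon C8, the cyano group and one hydrogen. C8 is a methyl carbon, with three hydrogens and C5 as its neighbours. Worth noting for later: C5 is bonded directly to N6, so C8 changes partner between two neighbouring atoms. In this one step C5-C8 breaks and N6-C8 forms. What is new in the product is the bond from N6 to C8 and a pair of formal charges on adjacent atoms. N6 now bears two methyl groups, one hydrogen and C5, along with a formal plus charge. C5 now bears one hydrogen, the cyano group and N6, along with a formal minus charge, and it is no longer a stereocentre. The two barriers told here count from the minimum at the reactant end of the path; in this class one molecule passes through the saddle point; all at B3LYP-D3(BJ)/def2-SVP in the gas phase, the geometries and harmonic frequencies too. Vibrations keep half a quantum each even at absolute zero: the zero-point energy; its change on the way to the saddle point goes into the barrier. -2.9 kcal/mol: that is the correction of this step, whose barrier is 99.4 kcal/mol in electronic energy and 96.5 kcal/mol with zero-point energy. The class is counted over 250 steps: their median correction is -2.1 kcal/mol, and four in five of them fall between -3.1 kcal/mol and -1.7 kcal/mol; the step told here lies inside that range. An estimate for a further step of the class: its electronic barrier with 2.1 kcal/mol taken off, give or take 1.0 kcal/mol; at least four counted steps in five bear that out. Checked on this step itself: 97.3 kcal/mol from the rule, 96.5 kcal/mol from the calculation, a distance of 0.8 kcal/mol, inside the margin.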